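Which groups sit on the reacting atoms, and which stand right next to them? Read them off the drawing: `C/[N:2]=[N+:4](\C)[N-:1]C(=O)C(F)(F)F.N#CC[C:7]#[CH:6]>>C[N:2]1[N:4](C)[N:1](C(=O)C(F)(F)F)[C:7](CC#N)=[CH:6]1`. The step drawn here, read from left to right, is a 1,3-dipolar cycloaddition of an azimine to an alkyne.

Take the azimine `C/[N:2]=[N+:4](\C)[N-:1]C(=O)C(F)(F)F`. It has a chain of three nitrogens. N2 stands at one end and carries a methyl group. A double bond joins it to N4, the middle nitrogen, which carries a second methyl group and the formal positive charge. A single bond joins N4 to N1, the other end of the chain. N1 carries the formal negative charge and a trifluoroacetyl group: the carbonyl carbon is bonded straight to N1, and the trifluoromethyl group sits on that carbonyl carbon.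

Now the alkyne `N#CC[C:7]#[CH:6]`. What do you find at its triple bond? C6 is the terminal carbon and bears one hydrogen. C7 bears a methylene group, and the cyano group sits on that methylene, one atom removed from C7.

Which bonds change? Two bonds form, each between an end of the nitrogen chain and a carbon of the alkyne: N2-C6 and N1-C7. Notice the pairing. N2, the end with the methyl group, bonds to C6, the carbon with the hydrogen. N1, the end with the trifluoroacetyl group, bonds to C7, the carbon with the methylene group. N2-N4 drops to a single bond, and C6-C7 drops from a triple to a double bond.

What is new in the product `C[N:2]1[N:4](C)[N:1](C(=O)C(F)(F)F)[C:7](CC#N)=[CH:6]1`? It is a neutral five-membered ring of N2, N4, N1, C7 and C6, and each ring atom keeps the group it brought.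

Barriers from the separated molecules, in electronic energy, in the gas phase, on geometries optimised at B3LYP-D3(BJ)/def2-SVP. The barrier of this step: 2.1 kcal/mol at B3LYP-D3(BJ)/def2-SVP; 8.7 kcal/mol at ωB97M-V/def2-TZVP; the move, +6.6 kcal/mol. Its class, 255 steps computed alike, has a median of +6.0 kcal/mol for that change, with eight of ten from +3.8 kcal/mol to +7.3 kcal/mol: this step lies inside that span. The barrier at B3LYP-D3(BJ)/def2-SVP with the class's median added came within 2.2 kcal/mol of the barrier at ωB97M-V/def2-TZVP in eight of ten or more of these steps: allow for as much on a next step of the class. Tried on this step: 8.1 kcal/mol expected, 8.7 kcal/mol found at ωB97M-V/def2-TZVP: off by 0.6 kcal/mol, inside the allowance.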